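A: Start with the drawing, `[H]/[N:3]=[N:9]/[C:4](=C)/[C:5](=N/C)[OH:1]`. C5 carries a hydroxyl group, O1 with H1, and an imine nitrogen bearing a methyl group. C4 next to it carries a terminal methylene and the azo nitrogen N9. N9 is doubly bonded to N3, and N3 has one hydrogen of its own.

B: And the products?

A: `CN=[C:5]=[O:1]` and `C=[C:4]=[N:9][NH2:3]`. N3-H1 forms, O1-H1 breaks, C5-C4 breaks. C5-O1 rises to a double bond, C4-N9 rises to a double bond, and N9-N3 drops to a single bond. At the transition state the reacting atoms form a ring of six atoms.

B: What would somebody say who saw nothing but these drawings?

A: The forecaster reasoned that the hydrogen should move from oxygen toward the azo nitrogen at the outset, with the oxygen-hydrogen bond expected to give way ahead of the new nitrogen-hydrogen bond. It reasoned that the carbon-carbon bond would cleave only once the hydrogen was largely across. The forecaster judged the splitting into two fragments to be the costly part, so it expected a transition state past the midpoint. It thought that the gap between hydrogen transfer and carbon-carbon cleavage would give the path two discernible stages. For the height, the forecaster argued that cutting a carbon-carbon sigma bond in a neutral molecule should cost what pericyclic fragmentations typically cost.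

B: Then let us walk along the path. Conventions, please.

A: For the energies, barriers are counted from the minimum at the reactant end of the path; unless something else is named they are given in electronic energy, in the gas phase, at B3LYP-D3(BJ)/def2-SVP. For the bonds, bond orders are Wiberg bond orders in the IAO basis.

B: Where does H1 stand between O1 and N3 in the opening part of the stretch, and what is C5-C4 doing there?

A: In the calculation, 24% into the stretch of the path in which the bonds change, the electronic energy at B3LYP-D3(BJ)/def2-SVP in the gas phase stands at 25.0 kcal/mol above the minimum at the reactant end of the path; N3-H1 is 1.15 Å long (bond order 0.62), O1-H1 is 1.44 Å long (0.27), C5-C4 is 1.58 Å long (0.87).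

B: What of the sequence of the two bonds to H1?

A: The blind forecast that O1-H1 would change before N3-H1 along the path does not hold: along the path O1-H1 and N3-H1 change together. The calculation adds that O1-H1 is half changed at 18% of the stretch of the path in which the bonds change, and N3-H1 is half changed at 19% of that stretch.

B: And the carbon-carbon bond against these two?

A: Along the path C5-C4 lags behind O1-H1, and C5-C4 is half changed at 59% of the stretch of the path in which the bonds change.

B: Does that amount to separate stages?

A: On the shape of the path, the blind forecast that the path would run in two stages does not hold: the path has a single stage.

B: Where is the top?

A: According to the calculation, the transition state comes at 63% of the stretch of the path in which the bonds change. Concerning its position, the blind forecast that the transition state would be late holds: judged by how far the bond changes have come, the transition state is late.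

B: How high is it?

A: The path's summit corresponds to a barrier of 33.4 kcal/mol in electronic energy above the minimum at the reactant end of the path at B3LYP-D3(BJ)/def2-SVP in the gas phase. A single-point energy on the same geometries yields a barrier of 39.4 kcal/mol in electronic energy above the minimum at the reactant end of the path at ωB97M-V/def2-TZVP//B3LYP-D3(BJ)/def2-SVP in the gas phase.

B: And the number put forward from the drawings alone?

A: The blind forecast of 35.0 kcal/mol for the barrier in electronic energy above the minimum at the reactant end of the path at B3LYP-D3(BJ)/def2-SVP in the gas phase lies 1.6 kcal/mol over the calculated value and counts as a hit.

B: Finish at the product end. What is there to look at?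

A: The distance between C5 and C4, and what remains between O1 and H1: 94% into the stretch of the path in which the bonds change, the electronic energy at B3LYP-D3(BJ)/def2-SVP in the gas phase stands at 27.5 kcal/mol above the minimum at the reactant end of the path; N3-H1 is 1.02 Å long (bond order 0.86), O1-H1 is 1.95 Å long (0.04), C5-C4 is 2.24 Å long (0.15).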